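`C[C:2]1=[C:3](c2ccccc2)[C@@H:1]2CC[C@H:6]1[C:8]2=[O:7]>>C[C:2]1=[CH:6]CC[CH:1]=[C:3]1c1ccccc1.[C-:8]#[O+:7]`

`C[C:2]1=[C:3](C=O)[C@H:1]2CC[C@@H:6]1[C:8]2=[O:7]>>C[C:2]1=[CH:6]CC[CH:1]=[C:3]1C=O.[C-:8]#[O+:7]`

Read from left to right, both reactions drawn here are of one class: each is a cheletropic loss of carbon monoxide from a cyclic ketone to a diene.

The phenyl member and the formyl member share one frame, a bicyclic ketone. The bridgehead atoms C1 and C6 are both bonded to the carbonyl carbon C8, which bears O7 and forms a bridge of one atom. Two further bridges join C1 and C6: one of two methylene groups, and one of the two doubly bonded atoms C3 and C2, with C3 attached to C1 and C2 attached to C6. C2 carries a methyl group in both molecules.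

In both reactions, C1-C8 and C6-C8 break, and no new bond forms between atoms that were apart. The carbonyl bridge leaves as carbon monoxide, and C8-O7 rises to a triple bond. In the ring left behind, C1-C3 rises to a double bond, C2-C6 rises to a double bond, and C3-C2 drops to a single bond.

The one group that is changed sits on C3: a phenyl ring in the phenyl member, a formyl group in the formyl member. C3 keeps the same three neighbours as drawn. It stands next to C1, an atom that loses its bond to C8, and two bonds from C8 itself.

Each reaction gives two products. One is carbon monoxide. The other is a six-membered ring with two conjugated double bonds, bearing the methyl group and, on the adjacent ring carbon, the phenyl or formyl group.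

No structure is optimised anew for the other kind of energy: geometries and harmonic frequencies are those of B3LYP-D3(BJ)/def2-SVP; the level and the medium stay the same throughout: B3LYP-D3(BJ)/def2-SVP, in the gas phase; a gap is called only where it is larger than 1.0 kcal/mol; a barrier means, for both members, the height above the reactant at its lowest located minimum; the free energies are for 298.15 K, each molecule taken as an ideal gas at 1 atm.

In electronic energy, the phenyl member has a barrier of 36.6 kcal/mol and the formyl member one of 34.3 kcal/mol: the two lie 2.3 kcal/mol apart, and the formyl member has the lower barrier.

In free energy one finds a barrier of 33.2 kcal/mol for the phenyl member and of 31.3 kcal/mol for the formyl member: the two lie 1.9 kcal/mol apart, and the formyl member has the lower barrier.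

The phenyl member's barrier moves by -3.4 kcal/mol from electronic energy to free energy, the formyl member's by -3.0 kcal/mol; the formyl member's barrier less the phenyl member's makes a gap of -2.3 kcal/mol before the change and of -1.9 kcal/mol after, a move of 0.4 kcal/mol.

Across 320 counted pairs of 264 reactions in this class, by size, the median move is 3.0 kcal/mol for a barrier and 0.3 kcal/mol for a gap, and eight gaps of ten move by 0.8 kcal/mol or less; of the 131 pairs whose gap is called in electronic energy, the order in free energy is the same in 111, the reverse in none and too close to call in 20; this pair is one of those counted.

When a further pair of the class is taken up, the gap in free energy is usually found within 0.8 kcal/mol of the gap in electronic energy; a barrier by itself moves by 3.0 kcal/mol in the median, at least twice as far as a gap (0.3 kcal/mol); these numbers are on the change of the kind of energy alone, not on how true the harmonic treatment is.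

This pair's own move of the gap, 0.4 kcal/mol, lies within the 0.8 kcal/mol that covers eight cases of ten; the order of the two holds, with the formyl member the lower in electronic energy as in free energy.

How often such an estimate holds was counted on some computed cases of the class; for further cases it may hold less often.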